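The question is how high the barrier of the step `CC[N:3]=[N+:9]=[N-:7].c1cc([C:8]#[CH:6])co1>>CC[n:3]1[n:9][n:7][cH:6][c:8]1-c1ccoc1` stands, and how that figure moves with the kind of energy, the level and the medium.

In `CC[N:3]=[N+:9]=[N-:7]` the ethyl group sits on N3, the nitrogen at one end of the chain N3, N9, N7, and N7 at the other end bears no group. In `[CH:6]#[C:8]c1ccoc1` the furan ring sits on C8, and C6 at the far end of the triple bond bears a hydrogen. N3-C8 and N7-C6 form, so a ring of five atoms closes, with the ethyl group and the furan ring on the neighbouring atoms N3 and C8.

The step drawn here, read from left to right, is a 1,3-dipolar cycloaddition of an azide to an alkyne.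

From these structures one would expect a slow step. The forecaster reasoned that both partners had to distort toward the shape of the ring and that neither was strongly activated. The ethyl group and the furan ring should come close as N3-C8 forms, and that contact was expected to add to the barrier. The forecaster expected a strongly exothermic step because two pi bonds would be replaced by two new sigma bonds and a triazole ring created. It thought the two neighbouring groups would cost a little in the product.

The level is ωB97M-V/def2-TZVP//B3LYP-D3(BJ)/def2-SVP in the gas phase, the energies are given in electronic energy and a barrier is counted from the separated molecules, unless something else is named. The calculation finds a 19.1 kcal/mol barrier in electronic energy above the separated molecules at ωB97M-V/def2-TZVP//B3LYP-D3(BJ)/def2-SVP in the gas phase. The blind forecast of 26.0 kcal/mol for the barrier in electronic energy above the separated molecules at ωB97M-V/def2-TZVP//B3LYP-D3(BJ)/def2-SVP in the gas phase lies 6.9 kcal/mol over the calculated value.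

Now the kind of energy. Zero-point energy leaves a 19.7 kcal/mol barrier in electronic energy with zero-point energy above the separated molecules at ωB97M-V/def2-TZVP//B3LYP-D3(BJ)/def2-SVP in the gas phase. Enthalpy gives a 19.3 kcal/mol barrier in enthalpy above the separated molecules at ωB97M-V/def2-TZVP//B3LYP-D3(BJ)/def2-SVP in the gas phase. The free energy of activation is the difference in Gibbs free energy between the saddle point and the separated reactants at a given temperature and standard state. The harmonic treatment yields a 31.8 kcal/mol barrier in free energy (harmonic, 1 atm) above the separated molecules at ωB97M-V/def2-TZVP//B3LYP-D3(BJ)/def2-SVP in the gas phase. With the changed standard state there stands a 29.9 kcal/mol barrier in free energy (harmonic, 1 M) above the separated molecules at ωB97M-V/def2-TZVP//B3LYP-D3(BJ)/def2-SVP in the gas phase. The low modes after Grimme bring a 32.8 kcal/mol barrier in free energy (low modes after Grimme, 1 atm) above the separated molecules at ωB97M-V/def2-TZVP//B3LYP-D3(BJ)/def2-SVP in the gas phase, and with the changed standard state a 30.9 kcal/mol barrier in free energy (low modes after Grimme, 1 M) above the separated molecules at ωB97M-V/def2-TZVP//B3LYP-D3(BJ)/def2-SVP in the gas phase.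

The level comes next, on unchanged geometries. On the geometries optimised at B3LYP-D3(BJ)/def2-SVP, the saddle point's and those of the minima on both sides, the barrier in electronic energy above the separated molecules in the gas phase comes to 13.6 kcal/mol at B3LYP-D3(BJ)/def2-SVP, 18.9 kcal/mol at M06-2X/6-311+G(d,p), 16.5 kcal/mol at PBE0-D3(BJ)/def2-TZVP, 21.2 kcal/mol at ωB97X-D/def2-TZVP and 19.1 kcal/mol at ωB97M-V/def2-TZVP. Set against the level of the geometry, going from B3LYP-D3(BJ)/def2-SVP to M06-2X/6-311+G(d,p)//B3LYP-D3(BJ)/def2-SVP, in electronic energy in the gas phase, raises the barrier, counted from the separated molecules, by 5.3 kcal/mol. Likewise, going from B3LYP-D3(BJ)/def2-SVP to PBE0-D3(BJ)/def2-TZVP//B3LYP-D3(BJ)/def2-SVP, in electronic energy in the gas phase, raises the barrier, counted from the separated molecules, by 2.9 kcal/mol. In the same way, going from B3LYP-D3(BJ)/def2-SVP to ωB97X-D/def2-TZVP//B3LYP-D3(BJ)/def2-SVP, in electronic energy in the gas phase, raises the barrier, counted from the separated molecules, by 7.6 kcal/mol.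

Continuum models of a solvent close this part. Going from the gas phase to a conductor-like polarizable continuum model of acetonitrile at B3LYP-D3(BJ)/def2-SVP, in electronic energy, raises the barrier, counted from the separated molecules, by 2.2 kcal/mol, and going from the gas phase to the SMD (solvation model based on density) continuum model of acetonitrile at B3LYP-D3(BJ)/def2-SVP, in electronic energy, raises the barrier, counted from the separated molecules, by 1.1 kcal/mol. Going from the gas phase to a conductor-like polarizable continuum model of toluene at B3LYP-D3(BJ)/def2-SVP, in electronic energy, raises the barrier, counted from the separated molecules, by 1.3 kcal/mol, and going from the gas phase to the SMD (solvation model based on density) continuum model of toluene at B3LYP-D3(BJ)/def2-SVP, in electronic energy, moves the barrier, counted from the separated molecules, by 0.1 kcal/mol: the two values count as about the same.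

The path ends in a reaction energy of -69.7 kcal/mol in electronic energy between the minima at the two ends of the path at ωB97M-V/def2-TZVP//B3LYP-D3(BJ)/def2-SVP in the gas phase. Beside it stands a reaction energy of -68.2 kcal/mol in electronic energy between the minima at the two ends of the path at B3LYP-D3(BJ)/def2-SVP in the gas phase. Computed values include a reaction energy of -74.5 kcal/mol in electronic energy between the separate, relaxed molecules of the two sides at ωB97M-V/def2-TZVP//B3LYP-D3(BJ)/def2-SVP in the gas phase. The blind forecast of -55.0 kcal/mol for the reaction energy in electronic energy between the separate, relaxed molecules of the two sides at ωB97M-V/def2-TZVP//B3LYP-D3(BJ)/def2-SVP in the gas phase lies 19.5 kcal/mol over the calculated value.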